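`CN(C)[C:7]([O:9][CH2:4][C:3](Br)=[CH2:6])=[S:5]`

The ring of atoms in which the bonds change has six members, S5, C7, O9, C4, C3 and C6, and the reaction as drawn is `CN(C)[C:7]([O:9][CH2:4][C:3](Br)=[CH2:6])=[S:5]>>CN(C)[C:7](=[O:9])[S:5][CH2:6][C:3](Br)=[CH2:4]`. As drawn, from left to right, this step is a [3,3] rearrangement of an O-allylic thiono compound to the S-allylic thiolo compound, drawn as one step. On the left stands `[CH2:6]=[C:3](Br)[CH2:4][O:9][C:7](=[S:5])N(C)C`, a thiocarbamate whose bromoallyl chain is attached through oxygen. On the right stands `[CH2:4]=[C:3](Br)[CH2:6][S:5][C:7](=[O:9])N(C)C`, its isomer, a thiocarbamate whose bromoallyl chain is attached through sulfur. New on the product side is S5-C6, a single bond from the sulfur to the carbon that is the methylene end of the alkene in the reactant. Gone from that side is O9-C4, the single bond that ties the oxygen to the saturated end of the chain in the reactant. Within the thiocarbamate unit, C7-O9 rises to a double bond and S5-C7 drops to a single bond. Within the chain, C4-C3 rises to a double bond and C3-C6 drops to a single bond, in the same step, which places the methylene end of the product's alkene at C4. The carbon C7 bears the dimethylamino group, and C3 bears the bromine atom. C4 and C6 each bear two hydrogens on both sides of the arrow. Geometries, harmonic frequencies and energies are all computed at B3LYP-D3(BJ)/def2-SVP in the gas phase; both reaction energies are taken between the reactant and the product, each at its lowest located minimum, the reactant side's energy being taken off the product side's; the class is one in which one molecule becomes another; free energies are for ideal gases at 298.15 K, each species at 1 atm. A correction of +0.1 kcal/mol leads from this step's reaction energy of -11.8 kcal/mol in electronic energy to -11.7 kcal/mol in free energy. +0.9 kcal/mol is the entropy term by itself: with the count of molecules unchanged, translation carries over and rotation nearly so; the rest of the correction, -0.8 kcal/mol, is zero-point energy and thermal enthalpy. Taking every class together, over 14,077 computed steps in which one molecule becomes another, none larger than 26 non-hydrogen atoms, the middle one of the corrections is 0.0 kcal/mol; four in five stay between -1.7 kcal/mol and +2.8 kcal/mol; so a step of no known class is estimated by its electronic reaction energy unchanged, with 2.8 kcal/mol as the margin. In this class by itself 344 steps are counted: a median correction of -1.0 kcal/mol, with four in five from -1.8 kcal/mol to -0.2 kcal/mol; this step lies over that range. On a further step of the class the estimate of the reaction energy in free energy is its electronic reaction energy less 1.0 kcal/mol, give or take 0.8 kcal/mol (how far that range reaches from its median); such a margin covers the correction alone and says nothing of how accurate either reaction energy is. On this step the coarser rule adds nothing: -11.8 kcal/mol against -11.7 kcal/mol computed, 0.1 kcal/mol apart, inside the coarser rule's margin of 2.8 kcal/mol. The class's rule, worked likewise: -11.8 kcal/mol less 1.0 kcal/mol gives -12.8 kcal/mol, 1.1 kcal/mol from the computed -11.7 kcal/mol, outside the class's margin of 0.8 kcal/mol; of the two the rule by the count of molecules lands nearer.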